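The forecaster's first thought on seeing `c1c2[n:9]cc(/C=C/C(O)=O)c(C3CC3)c2cc(c1)OC(C)C.Fc1ccc([CH2:3][Br:1])cc1>>O(C(C)C)c1cc2c(cc1)[n+:9](cc(/C=C/C(=O)O)c2C1CC1)[CH2:3]c1ccc(cc1)F.[Br-:1]` was about charge. As drawn, the step is a displacement of halide from an alkyl halide by the ring nitrogen of a pyridine-type ring. The forecaster reasoned that two neutral molecules would become a pair of opposite charges. It argued that only the ions themselves would stabilise that separation. It expected that separation to raise the barrier.

What does the ring nitrogen bring to the attack? The forecaster thought the alkoxy group would push some electron density toward N9. It expected the acrylic acid side chain to withdraw a little, and it judged that the net effect would be modest. What about the carbon under attack? The forecaster reasoned that the benzylic position at C3 would lower the barrier relative to a simple alkyl bromide. It judged bromide a good leaving group with a weak bond to carbon. It reasoned that joining two molecules into one should cost further free energy. From these items it guessed a height for the barrier. It pictured a fairly late transition state. It expected C3-Br1 to be stretched and N9-C3 to be fairly short at that point.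

What must be known to test all this? The height comes first, and its terms need fixing: barriers count from the separated molecules, in gas-phase free energy (Grimme's treatment of low modes, at 298 K and 1 atm), unless said otherwise. OrbMol v2 (a neural network potential) produced both energies and geometries. How high is the barrier, then? The computation shows a 37.4 kcal/mol barrier. The blind forecast of 30.0 kcal/mol for the barrier came out 7.4 kcal/mol too low. The path was followed from a single initial conformer.

What does the saddle point look like? Bond orders (Wiberg) and charges were computed with GFN2-xTB. Take N9-C3, the bond that forms. The optimised structures give N9-C3 at 1.48 Å at the path's end. Set beside it is an N9-C3 distance of 1.96 Å at the transition state. The guess of 2.05 Å for N9-C3 proved 0.09 Å too long. The same bond carries an N9-C3 bond order of 0.37.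

What of C3-Br1, the bond that breaks? The calculation assigns a C3-Br1 bond order of 0.43. Its distances complete the question: the computed structures have C3-Br1 of length 1.96 Å in the path's first minimum and a C3-Br1 distance of 2.58 Å at the saddle point. The guess of 2.55 Å for C3-Br1 ended up 0.03 Å too short. The potential aims to copy ωB97M-V in def2-TZVPD.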